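Let us put the step on the board and read it slowly: `CC[N:2]1CCCC1.C=C[CH2:4][Cl:7]>>C=C[CH2:4][N+:2]1(CC)CCCC1.[Cl-:7]`.

The forecaster judged N2 a strongly nucleophilic nitrogen with small groups around it. It reasoned that a ring tying back two substituents would leave N2 open to attack. The forecaster pictured N2 approaching C4 from the side opposite Cl7. The forecaster expected the vinyl group next to C4 to lower the barrier relative to a plain primary alkyl chloride. It reasoned that chloride would be a good leaving group. From these points the forecaster would go on to name a figure for the barrier.

Next come the lengths at the transition state. The forecaster pictured both partial bonds stretched beyond their normal lengths. It expected C4-Cl7 to lengthen clearly from its usual value. It expected N2-C4 to be somewhat longer than a typical single bond.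

That leaves the look of the transition state. The forecaster reasoned that ions forming from neutral molecules would make the step uphill in electronic energy. It reasoned that this should shift the transition state toward the product. The forecaster judged that the allylic carbon would keep it from being very late. The forecaster concluded that the transition state would be central.

Now we turn to the calculation, and we name what stands on the board. As drawn, from left to right, this step is a Menshutkin reaction (an amine with an alkyl halide). Partner A is `CC[N:2]1CCCC1`, which bears N2, and partner B is `C=C[CH2:4][Cl:7]`, which bears C4 and Cl7. The amine on the left of the arrow has a five-membered ring and an ethyl group. In this step N2-C4 forms and C4-Cl7 breaks.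

Before any height goes on the board, we fix one convention: barriers are counted from the separated molecules; the geometries were optimised in that medium too; unless something else is named they are given in electronic energy, in a conductor-like polarizable continuum model of acetonitrile, at ωB97M-V/def2-TZVP//B3LYP-D3(BJ)/ma-def2-SVP (with p functions on hydrogen). For the step from end to end, the calculation gives a -20.0 kcal/mol reaction energy in electronic energy between the separate, relaxed molecules of the two sides at ωB97M-V/def2-TZVP//B3LYP-D3(BJ)/ma-def2-SVP (with p functions on hydrogen) in a conductor-like polarizable continuum model of acetonitrile. The blind forecast that the step would be uphill does not hold at this level and in this medium. The climb to the saddle point comes out as a 10.8 kcal/mol barrier in electronic energy above the separated molecules at ωB97M-V/def2-TZVP//B3LYP-D3(BJ)/ma-def2-SVP (with p functions on hydrogen) in a conductor-like polarizable continuum model of acetonitrile. The blind forecast of 19.0 kcal/mol for the barrier in electronic energy above the separated molecules at ωB97M-V/def2-TZVP//B3LYP-D3(BJ)/ma-def2-SVP (with p functions on hydrogen) in a conductor-like polarizable continuum model of acetonitrile was 8.2 kcal/mol too high.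

Let us go back for a moment to the separated molecules and write down their frontier orbitals. Partner A brings the HOMO of partner A at -6.0 eV at B3LYP-D3(BJ)/ma-def2-SVP (with p functions on hydrogen), and partner B brings the LUMO of partner B at -1.0 eV at B3LYP-D3(BJ)/ma-def2-SVP (with p functions on hydrogen). The gap from the HOMO of partner B to the LUMO of partner A at B3LYP-D3(BJ)/ma-def2-SVP (with p functions on hydrogen), 8.0 eV, is larger than the gap from the HOMO of partner A to the LUMO of partner B at B3LYP-D3(BJ)/ma-def2-SVP (with p functions on hydrogen), 5.0 eV.

Now we draw the saddle point itself, which carries a single imaginary frequency of 353i cm-1. Of the stretching of the two forming and breaking bonds in the imaginary mode, N2-C4 makes up 46%. Along the path the bonds change in one stage.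

Let us take the breaking bond on its own. The calculation has C4-Cl7 at 1.86 Å at the reactant end of the path, and the optimised saddle point has C4-Cl7 at 2.29 Å at the transition state. The forecast of 2.35 Å for C4-Cl7 was 0.06 Å too long, which counts as a hit.

The forming bond gets the same treatment on the board. The computed path carries N2-C4 at 1.53 Å at the product end of the path, and the saddle point has N2-C4 at 2.45 Å at the transition state. The forecast of 2.15 Å for N2-C4 was 0.30 Å too short.

What has happened to the electrons at this point? Charges are IAO charges and bond orders are Wiberg bond orders in the IAO basis, at B3LYP-D3(BJ)/ma-def2-SVP (with p functions on hydrogen). On the chlorine we read Cl7 with a charge of -0.21 e at the reactant end of the path and then Cl7 with a charge of -0.58 e at the transition state. On the nitrogen we read N2 with a charge of -0.26 e at the reactant end of the path and then N2 with a charge of -0.18 e at the transition state. Between the two molecules, partner A has given up 0.21 e of charge at the transition state, and partner B has taken up 0.21 e of charge at the transition state.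

How far have the two bonds come? The saddle point has an N2-C4 bond order of 0.20 at the transition state and a C4-Cl7 bond order of 0.49. In terms of progress, N2-C4 stands at 21% of its change in bond order, and C4-Cl7 stands at 46% of its change in bond order. On average the two forming and breaking bonds stand at 34% of their change in bond order, and the calculation adds a synchronicity of 0.62 at the transition state. The blind forecast that the transition state would be central does not hold: this is an early transition state.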